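Which bonds change in `FC(F)[CH2:7][OH:1].C/[CH:4]=[N:2]/c1ccc(Cl)cc1>>FC(F)[CH:7]=[O:1].C[CH2:4][NH:2]c1ccc(Cl)cc1`, and how does the barrier of this step stand among the steps of its class?

In the alcohol `[OH:1][CH2:7]C(F)F`, the carbon C7 carries a difluoromethyl group, the oxygen O1 and two hydrogens, one of them H7, and O1 carries H1. In the imine `C/[CH:4]=[N:2]/c1ccc(Cl)cc1`, the carbon C4 carries a methyl group and one hydrogen and is joined by a double bond to N2. N2 carries a benzene ring with a chlorine atom para to the nitrogen. The step drawn here, read from left to right, is an uncatalysed transfer of two hydrogens from an alcohol to an imine.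

The two hydrogens leave neighbouring atoms of the alcohol and arrive at the two atoms of the imine double bond. H7, on carbon in the alcohol, goes to carbon in the imine: H7-C7 breaks and H7-C4 forms. H1, on oxygen in the alcohol, goes to nitrogen: O1-H1 breaks and H1-N2 forms. C7-O1 rises to a double bond, and C4-N2 drops to a single bond. In `[O:1]=[CH:7]C(F)F`, C7 now bears a single hydrogen beside the difluoromethyl group, and O1 bears no hydrogen. In `C[CH2:4][NH:2]c1ccc(Cl)cc1`, C4 is now a methylene carbon bearing the former H7, and N2 is an amine nitrogen bearing the former H1.

Geometries from B3LYP-D3(BJ)/def2-SVP; on them electronic energies in the gas phase, barriers from the separated molecules. Between M06-2X/def2-TZVP and ωB97M-V/def2-TZVP this step's barrier moves by -0.8 kcal/mol: from 29.5 kcal/mol to 28.7 kcal/mol. In its class 188 steps are computed alike, median move -0.1 kcal/mol; between -0.7 kcal/mol and +0.3 kcal/mol fall eight of ten moves: this step lies under the lower end of that span. A small median move, -0.1 kcal/mol: the allowance is what to mind; take what M06-2X/def2-TZVP gives for the barrier of a next step computed alike, add the class's median, and the result estimates the ωB97M-V/def2-TZVP barrier within an allowance of 0.6 kcal/mol: no fewer than eight of ten counted steps lay within the allowance. Before anything is added, this step's two barriers stand 0.8 kcal/mol apart; with the median added the sum reads 29.4 kcal/mol and misses by 0.7 kcal/mol: outside the allowance. This step belongs to the 188 steps counted.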